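Straight off the drawing, `C1CCC(C[CH:4]=[O+:1][BH3-:3])C1>>C1CCC(C[CH2:4][O:1][BH2:3])C1`: C4 is a formyl carbon, carrying one hydrogen and a methylene group, and it is doubly bonded to O1. O1 bears B3 as well, with a formal positive charge on O1 and a formal negative charge on B3. B3 has three hydrogens, H3 among them. The reactant is borane bound through O1 to an aldehyde. The methylene group next to C4 carries a cyclopentane ring, attached through one ring carbon. That ring is saturated and has five carbons. The step moves H3 from boron to carbon within this one molecule: B3-H3 breaks, H3-C4 forms, and C4-O1 drops to a single bond. The product is an uncharged alkoxyborane, in which C4 now bears two hydrogens and B3 two.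

We have computed 44 reactions of this reaction's class ourselves and counted them into a card (the numbers of one class's reactions, counted together); as drawn, each of them is a hydride shift from boron to carbon in the Lewis adduct of a borane and a carbonyl compound; they all start from the adduct of an aldehyde whose formyl group stands on a CH2 group, and borane or dimethylborane, and have their barrier counted from that adduct, not from the free reactants. At ωB97M-V/def2-TZVP//B3LYP-D3(BJ)/def2-SVP in the gas phase, all energies are electronic; a barrier counts from the minimum at the reactant end of the path. The barriers on the card centre on a median of 12.6 kcal/mol and, for eight of ten, stay between 9.7 kcal/mol and 14.0 kcal/mol. Tried on its own members, each left out in turn, the median of the others misses the calculated barrier by 1.6 kcal/mol on the mean; 73% of these estimates lie within two kcal/mol. Estimated from the other members alone, this reaction's barrier is 12.5 kcal/mol. For this reaction the calculation gives a barrier of 14.0 kcal/mol. The range of eight in ten of the card's barriers has this one at its upper edge, within 0.1 kcal/mol of that end. The estimate is 1.5 kcal/mol too low; this miss is about as large as the card's mean error, 1.6 kcal/mol. At the saddle point, for H3-C4 eight of ten of the card's reactions have 1.92 Å to 2.12 Å, the card estimates 2.03 Å, and the calculation gives 2.06 Å; for B3-H3 eight of ten of the card's reactions have 1.24 Å to 1.26 Å, the card estimates 1.25 Å, and the calculation gives 1.25 Å.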